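`ON=C1C[O:2][CH2:7]1>>[H][H].O/N=C1/C[O+:2]=[C-:7]1` The reactant is a four-membered ring of one oxygen and three carbons, and one ring carbon carries an oxime group. One methylene group beside the ring oxygen gives up both hydrogens as dihydrogen: H7a-H7b forms, while C7-H7a and C7-H7b break. In the calculation the product end of the path is one complex in which the product molecules lie side by side.

In the order reactant end of the path, transition state, product end, the bonds that change have these Wiberg orders (IAO basis, at B3LYP-D3(BJ)/def2-SVP): H7a-H7b 0.00, 0.43, 0.98; C7-H7a 0.93, 0.52, 0.02; C7-H7b 0.93, 0.40, 0.02; O2-C7 0.95, 1.21, 1.40. Over the bonds that form or break (H7a-H7b, C7-H7a and C7-H7b), and not over those that only change their order, the synchronicity at the transition state comes to 0.91; at 1 all of them would have gone through the same share of their change in bond order.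

In e, and once more in the order reactant end of the path, transition state, product end, the named atoms bear these IAO charges, at B3LYP-D3(BJ)/def2-SVP: O2 -0.42, -0.29, -0.23; C7 -0.06, -0.03, -0.04; H7a 0.14, 0.13, 0.01; H7b 0.14, -0.05, -0.02. H7b is one of the two hydrogens of the reacting methylene group, bonded in the drawing to C7 alone, and on the way to the transition state H7b has become more negative by 0.19 e: the largest such shift among the named atoms. O2 is the ring oxygen, joined to C7 on one side and to the other methylene group of the ring on the other; it is drawn neutral in the reactant and with a positive formal charge in the ring product, where C7 is drawn with the negative one. The computed charges show that among the named atoms O2 has become more positive by 0.13 e on the way to the transition state, more than any other. Of the whole shift in charge on the named atoms the larger part lies before the transition state. Reactant end of the path, transition state, product end: in that order, the sum of the Wiberg orders of the changing bonds that end at one atom: H7b (H7a-H7b and C7-H7b): 0.93, 0.83, 1.00, the transition state's the lowest of the three. For the departure of H7a and H7b from the ring carbon the calculation gives a 92.2 kcal/mol barrier in electronic energy above the minimum at the reactant end of the path at ωB97M-V/def2-TZVP//B3LYP-D3(BJ)/def2-SVP in the gas phase.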